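One bond has to form and one has to go in `CC(C)C[N+:6]([BH-:1](C)C)=[CH2:4]>>CC(C)C[N:6]([B:1](C)C)[CH3:4]`. H1-C4 forms. B1-H1 breaks, and the hydrogen H1 leaves boron B1 and lands on carbon C4. The starting material is a single molecule with two formal charges, plus on nitrogen N6 and minus on boron B1, and these two atoms are joined to each other. N6 carries an isobutyl group through that group's methylene end and is double-bonded to C4, a methylene carbon with two hydrogens of its own. B1 bears two methyl groups besides H1. C4 and B1 are both neighbours of N6, so H1 moves between two atoms attached to the same nitrogen. C4-N6 drops to a single bond. The product is neutral: C4 is now a methyl group on N6, and B1 bears three groups, with no hydrogen and no formal charge. For this reaction's class there is a card (the numbers of one class's reactions, counted together), made from 37 reactions that we computed ourselves; as drawn, each is a hydride shift from boron to carbon in the Lewis adduct of a borane and an imine; they all start from the adduct of borane or dimethylborane and an imine of formaldehyde, and have their barrier counted from that adduct, not from the free reactants. Measured from the minimum at the reactant end of the path, every barrier here is an electronic energy at ωB97M-V/def2-TZVP//B3LYP-D3(BJ)/def2-SVP in the gas phase. From 22.3 kcal/mol to 27.5 kcal/mol run the middle eight tenths of the card's barriers; the median of all is 25.5 kcal/mol. As an estimate for a member left out, the median of the others has a mean absolute error of 1.9 kcal/mol; for 68% of the members it lies within two kcal/mol. For this reaction the estimate, the median of the other members, is 25.5 kcal/mol. Computed for this reaction itself, the barrier is 25.5 kcal/mol. This reaction's barrier falls inside the span of eight of ten of the card's barriers. Estimate and calculation agree to the tenth, where the card's mean error is 1.9 kcal/mol. At the saddle point, the card has H1-C4 between 1.89 Å and 2.07 Å in eight of ten reactions and estimates 1.96 Å; calculated: 1.93 Å; the card has B1-H1 between 1.25 Å and 1.27 Å in eight of ten reactions and estimates 1.26 Å; calculated: 1.27 Å.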